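Student: Which bonds have to be made and broken in `[CH-:2]=[NH2+:5].CO/C(C)=[CH:8]/N>>CO/C(C)=[C:8](/N)[CH2:2][NH2:5]`?

Tutor: C2-C8 and C2-H8 have to be made, C8-H8 has to be broken, and C2-N5 drops to a single bond. This step is classed by the bonds that change in it: a carbon-carbon bond forms, a carbon-hydrogen bond forms, a carbon-hydrogen bond breaks and a carbon-nitrogen double bond becomes a single bond; the other members are steps that start from two molecules, taken from a public data set and computed anew, that share this pattern. For the class it counts which bonds change and which of them share an atom, nothing else in the molecules; no member has more than 10 non-hydrogen atoms.

Take the two molecules in turn. The partner `[CH-:2]=[NH2+:5]` has two non-hydrogen atoms, C2 and N5, joined by a double bond. C2 carries one hydrogen and a formal negative charge; N5 carries two hydrogens and a formal positive charge, and the molecule as a whole is neutral. The other molecule, `CO/C(C)=[CH:8]/N`, is built on a carbon-carbon double bond and has no formal charges. One end of that double bond is C8, which bears H8 and an amino group. The other end bears a methoxy group and a methyl group. H8 changes partner, from C8 to C2. At the saddle point, C2, C8 and H8 form a ring of three atoms, and N5 lies outside it. In the product `CO/C(C)=[C:8](/N)[CH2:2][NH2:5]`, C8 bears a new aminomethyl group where H8 stood. Its C2 is a methylene carbon bonded to C8 and N5, and N5 is a neutral amino nitrogen with its two hydrogens.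

In this class two molecules meet at the saddle point; its barriers here are measured from the separated molecules, at B3LYP-D3(BJ)/def2-SVP, on that level's own geometries and harmonic frequencies, each gas ideal at 1 atm, 298.15 K. Zero-point energy, thermal enthalpy and entropy all change on the way up; the first two changes, and minus the temperature times the third, make the electronic barrier a free energy of activation. This step's barrier goes from 17.9 kcal/mol in electronic energy to 27.4 kcal/mol in free energy: by +9.5 kcal/mol. +10.9 kcal/mol is the entropy term by itself: where two molecules moved and turned freely, one unit does so at the saddle point, and the rest has become vibration. In the 38 steps counted for this class the median correction is +9.3 kcal/mol, four in five from +7.8 kcal/mol to +10.6 kcal/mol; this step's correction lies inside that range. With 9.3 kcal/mol added, the electronic barrier met the barrier in free energy within 1.5 kcal/mol in at least four of five counted steps; the same serves for a further step of the class. Here: 27.2 kcal/mol by the sum, 27.4 kcal/mol by the calculation: 0.2 kcal/mol apart, inside the margin.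

How often such an estimate holds was counted on some computed cases of the class; for further cases it may hold less often.

B3LYP-D3(BJ)/def2-SVP puts this step's electronic barrier too low: on the same geometries ωB97M-V/def2-TZVP gives 27.0 kcal/mol.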